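What has to happen to the bonds in `C1CC1[N+:5](=[CH2:8])[O-:3].COC(=O)[C:6]#[N:7]>>COC(=O)[C:6]1=[N:7][CH2:8][N:5](C2CC2)[O:3]1`, and how far does its barrier depend on the kind of calculation behind it?

The step drawn here, read from left to right, is a 1,3-dipolar cycloaddition of a nitrone to a nitrile. C8-N7 forms and O3-C6 forms, and these are the two new bonds. C8-N5 drops to a single bond, and N7-C6 drops to a double bond. Nothing in the drawing is cut outright, so both molecules stay whole and become joined at two places.

Now take the partners one at a time. The nitrone brings three reacting atoms. C8 is a methylene carbon with two hydrogens, joined by a double bond to N5. N5 carries the formal positive charge and bears two other groups: O3, which carries the formal negative charge, and a cyclopropyl group, which stands outside the reacting atoms. The nitrile brings two reacting atoms. N7 is a terminal nitrogen, bonded to C6 alone, through a triple bond. C6 bears a methyl ester group, attached through the carbonyl carbon of the ester, and this group also stands outside the reacting atoms.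

In the product a ring closes through O3, C6, N7, C8 and N5, and the two formal charges are gone. C6 now bears O3 and the ester group and has a double bond to N7. C8 is a ring methylene between N5 and N7. N5 is a neutral ring nitrogen that bears the cyclopropyl group.

Geometries from B3LYP-D3(BJ)/def2-SVP; on them electronic energies in the gas phase, barriers from the separated molecules. This step's barrier reads 12.0 kcal/mol at B3LYP/def2-SVP and 6.1 kcal/mol at B3LYP-D3(BJ)/def2-SVP, a move by -5.9 kcal/mol. The class's own record, 49 steps computed alike: a median move of -6.4 kcal/mol, eight of ten from -7.1 kcal/mol to -5.6 kcal/mol: this step lies inside that span. A next step of this class computed alike: its barrier at B3LYP/def2-SVP plus the class's median, give or take 0.8 kcal/mol, is what to expect at B3LYP-D3(BJ)/def2-SVP: it held in eight of ten or more of these steps. For this step the sum is 5.6 kcal/mol and the barrier at B3LYP-D3(BJ)/def2-SVP 6.1 kcal/mol: 0.5 kcal/mol apart, within the allowance; with nothing added the two barriers lie 5.9 kcal/mol apart; this step is itself among the 49 steps counted.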